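In `C[C:8](C)=[N+:5](C1CC1)[B-:1](F)(F)[CH2:9][CH:6]=[CH2:7]>>C[C:8](C)([CH2:7][CH:6]=[CH2:9])[N:5](C1CC1)[B:1](F)F` I have to make C7-C8 and break C9-B1. I read the rest of the drawing. C6-C9 rises to a double bond. C7-C6 drops to a single bond. N5-C8 drops to a single bond. So the three-carbon chain on B1 ends up on C8, joined through its far end, C7.

Now the second reaction: `C[C:8](C)=[N+:5](C(F)F)[B-:1](F)(F)[CH2:9][CH:6]=[CH2:7]>>C[C:8](C)([CH2:7][CH:6]=[CH2:9])[N:5](C(F)F)[B:1](F)F`. One thing differs. The cyclopropyl group on N5 has become a difluoromethyl group. Where does that group sit? N5 is bonded to C8, the atom that takes on the new bond. N5 is also bonded to B1, the atom that gives one up. So the varied group stands next to both reacting ends, one atom away from each.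

I write down what is open. What does the swap do to the barrier? How far has C9-B1 come in each member? How far has C7-C8 come? What charge sits on C8? Where does each step end?

I fix the convention for the energies. The setting, unless another is named: electronic energy, ωB97M-V/def2-TZVP//B3LYP-D3(BJ)/def2-SVP, the gas phase, with a barrier measured from the reactant at its lowest located minimum. The barrier comes next. In the calculation, going from the cyclopropyl member to the difluoromethyl member lowers the barrier in electronic energy above the reactant at its lowest located minimum at ωB97M-V/def2-TZVP//B3LYP-D3(BJ)/def2-SVP in the gas phase by 3.0 kcal/mol, from 21.3 kcal/mol to 18.3 kcal/mol.

Now the transition states. In each member the reacting atoms form a ring of six atoms, a boat. I need my yardstick for bonds and charges. The bond orders are of Wiberg's kind, in the IAO basis and the charges are IAO charges, at B3LYP-D3(BJ)/def2-SVP. As for the place on the path, the transition state is central in both members.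

The group stands on N5, and N5 is bonded to B1. I start with C9-B1, the bond that breaks. Computed, the share of its change in bond order that C9-B1 has made at the transition state of the difluoromethyl member, 37%, is smaller than that at the transition state of the cyclopropyl member, 45%. How does C7-C8 stand against it in the cyclopropyl member? C7-C8 and C9-B1 are about equally far along at the transition state of the cyclopropyl member.

I set the forming bond and the atoms at the ends of the chain side by side across the pair. The two members are about the same in the share of its change in bond order that C7-C8 has made, the charge on C7, the charge on C9 and the charge on B1, all at the transition state. C8 remains, on the other side of N5. The optimised saddle points show C8 with a charge of 0.20 e at the transition state of the cyclopropyl member and C8 with a charge of 0.22 e at the transition state of the difluoromethyl member.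

Where does each step end? Both products have C8 bonded to C7 and to N5, and B1 no longer holds C9. For the end of the path, the reaction energy in electronic energy between the reactant and the product, each at its lowest located minimum at ωB97M-V/def2-TZVP//B3LYP-D3(BJ)/def2-SVP in the gas phase for the difluoromethyl member, -22.0 kcal/mol, is lower than that for the cyclopropyl member, -16.7 kcal/mol.

One check remains: the same pair of barriers at the level of the geometries. In that comparison, the barrier in electronic energy above the reactant at its lowest located minimum at B3LYP-D3(BJ)/def2-SVP in the gas phase for the difluoromethyl member, 13.5 kcal/mol, is lower than that for the cyclopropyl member, 16.9 kcal/mol.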